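Reading off `O=[N+]([O-])/[CH:8]=[CH:5]/[CH:7]=[CH:3]\[CH:9]=[C:4]=O>>O=[N+]([O-])[C@H:8]1[C:4](=O)[CH:9]=[CH:3][CH:7]=[CH:5]1`: the two reacting carbons are the chain ends, C8 with a nitro group and one hydrogen, and C4, the ketene carbon, with its oxygen and C9 next door. The step drawn here, read from left to right, is a six-electron ring closure of a dienylketene to a cyclohexa-2,4-dienone. Left side: an open chain of six carbons, running C8, C5, C7, C3, C9, C4, with double bonds at C5-C8, C3-C7 and C4-C9. Every chain carbon but C4 carries a hydrogen. The nitro group is drawn with a plus on nitrogen and a minus on one oxygen. The C5-C8 double bond is drawn trans; the C3-C7 double bond is drawn cis, with C5 and C9 on the same side. Right side: C4-C8 forms, the one new bond between atoms that were apart, and closes a six-membered carbocycle. C4-C9, C3-C7 and C5-C8 each drop to a single bond. C9-C3 and C7-C5 each rise to a double bond. C4 is now a ring ketone carbon between C9 and C8. C8 is now a stereocentre, drawn as one enantiomer.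

One level serves throughout, B3LYP-D3(BJ)/def2-SVP, and the energies are electronic; as its zero a barrier has the minimum at the reactant end of the path; the structures are the gas-phase ones throughout, and a solvent model is laid on them in single-point calculations. This step has a barrier of 6.9 kcal/mol in the gas phase and one of 6.4 kcal/mol in a conductor-like polarizable continuum model of acetonitrile; the shift with the change of medium is -0.5 kcal/mol. Among the steps counted for the class, 67 in all, the median of the shifts is -0.4 kcal/mol, and -0.5 kcal/mol to -0.1 kcal/mol is the span of eight in ten; this step belongs to those counted and lies at the lower edge of that span. For a further step that belongs to this class, the estimate of the barrier in the conductor-like model of acetonitrile is the value in the gas phase less 0.4 kcal/mol; that estimate has a margin of 0.3 kcal/mol, the farthest that the span runs from its median; no error of a continuum model is in that margin, only the spread of the shift; at 0.3 kcal/mol the margin is over half of the median's 0.4 kcal/mol: the rule says which way the barrier shifts rather than how far. Taking this step as the case, 6.9 kcal/mol less 0.4 kcal/mol is 6.5 kcal/mol, while the conductor-like model of acetonitrile gives 6.4 kcal/mol, a distance of 0.1 kcal/mol, inside the margin; without the 0.4 kcal/mol of the rule the gap is 0.5 kcal/mol.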